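Look at this step as drawn: `C/[N+:1]([CH2-:5])=[CH:6]/c1ccc(F)cc1.CC(=O)[C:8]#[CH:2]>>CC(=O)[C:8]1=[CH:2][CH2:5][N:1](C)[C@H:6]1c1ccc(F)cc1`. What catches your eye at once? The forecaster reasoned that C5 should be the most nucleophilic carbon of the pair and that C2 should be the most electrophilic. As drawn, from left to right, this step is a 1,3-dipolar cycloaddition of an azomethine ylide to an alkyne. Here partner A is `[CH2-:5]/[N+:1](C)=[CH:6]\c1ccc(F)cc1`, which bears N1, C5 and C6, and partner B is `[CH:2]#[C:8]C(C)=O`, which bears C2 and C8.

Read the drawing with me. Two new bonds form, C6-C8 and C5-C2, and they close a ring of five atoms: N1, C5, C2, C8 and C6. C6-N1 drops to a single bond, and C8-C2 drops to a double bond. C6 bears the fluorophenyl ring, C8 bears the acetyl group and N1 bears a methyl group.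

What would someone holding only these drawings say next? The forecaster expected the natural polarity to pull C5 toward C2. It expected C6-C8 to trail, with the aryl group and the acetyl group meeting at that end. C5-C2 should then be the shorter distance at the transition state, and C6-C8 should be the longer one. And the height of the climb? The forecaster judged the two partners a very reactive pairing. It reasoned that a small gap between the filled orbital of partner A and the empty orbital of partner B should give a low barrier. It concluded that a low barrier and long forming bonds should place the transition state early.

Now open the calculation. What does the saddle point look like? The optimised structure has a single imaginary frequency of 249i cm-1, and the reacting atoms form a ring of five atoms. Take C5-C2 there: you read a C5-C2 distance of 2.34 Å at the transition state. The forecast of 2.25 Å for C5-C2 is 0.09 Å shorter than the calculated value and counts as a hit. Now for C6-C8, where the structure has a C6-C8 distance of 2.86 Å. The forecast of 2.75 Å for C6-C8 is 0.11 Å shorter than the calculated value and counts as a hit. And where does the path finish? The product carries a C5-C2 distance of 1.50 Å at the product end of the path and a C6-C8 distance of 1.52 Å.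

Before any energy, you need the convention: energies are given in electronic energy at ωB97M-V/def2-TZVP//B3LYP-D3(BJ)/def2-SVP in the gas phase and a barrier is counted from the complex of the two partners, unless something else is named. How high is the pass? The calculation gives a barrier that comes to 3.2 kcal/mol above the complex of the two partners, in electronic energy at ωB97M-V/def2-TZVP//B3LYP-D3(BJ)/def2-SVP in the gas phase. The blind forecast of 8.0 kcal/mol for the barrier in electronic energy above the complex of the two partners at ωB97M-V/def2-TZVP//B3LYP-D3(BJ)/def2-SVP in the gas phase lies 4.8 kcal/mol over the calculated value. For the step from end to end, the computed result is a -80.4 kcal/mol reaction energy between the minima at the two ends of the path, in electronic energy at ωB97M-V/def2-TZVP//B3LYP-D3(BJ)/def2-SVP in the gas phase.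

How far have the bonds come at the saddle point? One more convention first: bond orders are Wiberg bond orders in the IAO basis and charges are IAO charges, at B3LYP-D3(BJ)/def2-SVP. The two bonds that form carry a bond order of 0.26 for C5-C2 at the transition state and a bond order of 0.08 for C6-C8. The bonds of the old framework show a bond order of 1.35 for C6-N1, a bond order of 1.32 for C5-N1 and a bond order of 2.58 for C8-C2. Measured against the whole change, C5-C2 stands at 21% of its change in bond order, and C6-C8 stands at 6% of its change in bond order. On average the two forming bonds stand at 13% of their change in bond order. What does the motion over the pass look like? In that mode, C5-C2 makes up 97% of the stretching of the two forming bonds in the imaginary mode, and C6-C8 makes up 3% of the stretching of the two forming bonds in the imaginary mode. Along the path C5-C2 changes before C6-C8. The path runs in two stages through a single transition state, with no minimum between them. Finally, the place of the transition state on the path: the blind forecast that the transition state would be early holds: the transition state is early.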